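`Oc1ccc(/[CH:6]=[CH:8]/[CH2:7][O:5][CH:4]=[CH2:1])cc1`

C1-C6 has to form and O5-C7 has to break. The starting material is `Oc1ccc(/[CH:6]=[CH:8]/[CH2:7][O:5][CH:4]=[CH2:1])cc1`, an open-chain ether with a phenol ring at one end. O5 is the ether oxygen. On one side it carries C4, which bears one hydrogen and is double-bonded to C1, a methylene end. On its other side O5 carries C7, a methylene group, and C7 is joined to C8. C8 bears one hydrogen and is double-bonded to C6, and this double bond is drawn trans. C6 bears one hydrogen and the phenol ring, whose hydroxyl group stands para to C6. Reading along the chain gives C1, C4, O5, C7, C8 and C6, and the two ends of that run, C1 and C6, are the pair that gets joined. The reacting atoms form a ring of six atoms, and the transition state has a chair shape. On the oxygen side, C4-O5 rises to a double bond and C1-C4 drops to a single bond. On the aryl side, C7-C8 rises to a double bond and C8-C6 drops to a single bond. The product is `Oc1ccc([C@@H:6]([CH2:1][CH:4]=[O:5])[CH:8]=[CH2:7])cc1`, an open chain with an aldehyde at one end and a terminal alkene on the branch. O5 is now the carbonyl oxygen of the aldehyde, and C4 is the aldehyde carbon. C1 is a methylene group between C4 and C6. C6 is now a saturated carbon and a stereocentre, holding its hydrogen, the phenol ring, C1 and C8. C8 and C7 make up a vinyl group on C6, with C7 as its methylene end. The phenol ring keeps its hydroxyl group and stays attached to C6.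

As drawn, this reaction is a Claisen-type [3,3]-sigmatropic rearrangement of an allyl vinyl or allyl aryl ether, sulfide or amine; a card of that class is counted over 55 such reactions that we have computed ourselves, each with a path that joins its two ends; all of them are computed here along the path that passes through a chair-shaped saddle point, start from a 6-substituted allyl vinyl ether, and vary in the (E) group on the end carbon of the allyl part. The level is ωB97M-V/def2-TZVP//B3LYP-D3(BJ)/def2-SVP in the gas phase, the energies are electronic, and a barrier counts from the minimum at the reactant end of the path. From 31.0 kcal/mol to 32.4 kcal/mol run the middle eight tenths of the card's barriers; the median of all is 31.7 kcal/mol. As an estimate for a member left out, the median of the others has a mean absolute error of 0.4 kcal/mol; for 100% of the members it lies within two kcal/mol. The card's estimate for this reaction, made without it, comes to 31.7 kcal/mol. Computed for this reaction itself, the barrier is 31.7 kcal/mol. Against the card's middle eight tenths this barrier lies inside the span. The estimate came out exactly right, to the tenth; the card's mean error is 0.4 kcal/mol. At the saddle point, C1-C6 measures 2.33 Å to 2.39 Å in eight of ten of the card's reactions, 2.37 Å by the card's estimate and 2.40 Å in the calculation; O5-C7 measures 1.92 Å to 2.02 Å in eight of ten of the card's reactions, 1.97 Å by the card's estimate and 2.01 Å in the calculation. By how far its bonds have changed, this is a central transition state.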